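In `C/[N:7]=[CH:6]/[CH:4]=[CH:2]\[O:3][SiH:1](C)C>>C[N:7](/[CH:6]=[CH:4]\[CH:2]=[O:3])[SiH:1](C)C`, the bond N7-Si1 has to be made and the bond O3-Si1 has to be broken. As drawn, from left to right, this step is a 1,5-shift of a silyl group from oxygen to nitrogen. The reactant is an open chain that runs through N7, C6, C4, C2 and O3. At one end, N7 is the nitrogen of an imine, with its double bond to C6. At the other end, O3 is the oxygen of a silyl enol ether, attached at C2 of the C4-C2 double bond. The silyl group is a dimethylsilyl group with one hydrogen on Si1, and a methyl group sits on N7. The drawing places C6 and O3 cis across the C4-C2 double bond. The product is an aldehyde whose carbonyl is C2-O3, and at the far end of its chain stands a tertiary enamine nitrogen, N7, now bearing the silyl group. N7-C6 drops to a single bond, C6-C4 rises to a double bond, C4-C2 drops to a single bond, and C2-O3 rises to a double bond. The product is drawn with N7 and C2 cis across the C6-C4 double bond. No formal charge appears on either side. A reaction energy here is the product side's energy less the reactant side's, taken between the reactant and the product, each at its lowest located minimum; the geometries, the harmonic frequencies and the energies all come from one level, B3LYP-D3(BJ)/def2-SVP in the gas phase; throughout this class one molecule becomes another; free energies are for ideal gases at 298.15 K, each species at 1 atm. The correction of this step is +1.5 kcal/mol: its reaction energy is -0.8 kcal/mol in electronic energy and 0.7 kcal/mol in free energy. +0.9 kcal/mol is the entropy term by itself: with the count of molecules unchanged, translation carries over and rotation nearly so; the remaining +0.6 kcal/mol of the correction comes from zero-point energy and thermal enthalpy. Leaving the class aside and counting all 14,077 computed steps in which one molecule becomes another, none larger than 26 non-hydrogen atoms, the median correction is 0.0 kcal/mol, four in five from -1.7 kcal/mol to +2.8 kcal/mol; for a step whose class is not counted, that gives: the electronic reaction energy as it stands, margin 2.8 kcal/mol. Counting this class alone, 66 steps give a median correction of +1.4 kcal/mol, four in five between +0.3 kcal/mol and +2.5 kcal/mol; this step's own correction lies inside that range. Knowing the class sharpens the estimate: add 1.4 kcal/mol to the electronic reaction energy of a further step to reach the one in free energy, margin 1.1 kcal/mol, as far as that range reaches from the median; such a margin covers the correction alone and says nothing of how accurate either reaction energy is. Worked on this step, the rule by the count of molecules keeps -0.8 kcal/mol; computed: 0.7 kcal/mol; 1.5 kcal/mol apart, inside the count's margin of 2.8 kcal/mol. With the class's median instead, -0.8 kcal/mol plus 1.4 kcal/mol makes 0.6 kcal/mol, 0.1 kcal/mol away from the computed 0.7 kcal/mol, inside the class's margin of 1.1 kcal/mol; on this step the class's rule is the closer of the two.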